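Notes to self, starting from the drawing: `[CH2:2]=[O+:3][O-:8].O=C1CC[CH:6]=[C:1]1Br>>O=C1CC[C@@H:6]2[O:8][O:3][CH2:2][C@:1]12Br`. On the alkene side, `O=C1CC[CH:6]=[C:1]1Br`, C1 carries a bromine and sits right next to the ketone carbon of the ring. C6, the other alkene carbon, carries a hydrogen and has a ring methylene next to it. So the two ends of the double bond differ as drawn: C1 has no hydrogen and bears the halogen, C6 has one hydrogen and bears no heteroatom. The ring itself is five-membered, with the ketone carbon, two methylene carbons and the two alkene carbons. On the other side, `[CH2:2]=[O+:3][O-:8]` is a chain of three atoms. C2 is the methylene end, with two hydrogens and nothing else on it. O3 is the middle atom, with a formal positive charge and a double bond to C2. O8 is the terminal oxygen, with a formal negative charge.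

The step drawn here, read from left to right, is a 1,3-dipolar cycloaddition of a carbonyl oxide to an alkene.

Now the bookkeeping, read off the product `O=C1CC[C@@H:6]2[O:8][O:3][CH2:2][C@:1]12Br`. Two bonds form: C2-C1 forms at the bromine-bearing carbon, and O8-C6 forms at the carbon that bears the hydrogen. C2-O3 drops to a single bond, and C1-C6 drops to a single bond. O3 and O8 stay joined, still by a single bond, and the formal charges on these two atoms are gone. Nothing leaves: the bromine stays on C1, and the hydrogen stays on C6.

The product has a new five-membered ring, made of C1, C2, O3, O8 and C6, with an oxygen-oxygen bond in it. This new ring shares C1-C6 with the old carbon ring, so the product is a fused bicycle that still holds the ketone. In it, C1 carries four heavy neighbours: the bromine, the ketone carbon, C2 and C6. C6 carries O8, its hydrogen, the ring methylene and C1. C2 now stands between C1 and O3 and keeps its two hydrogens. C1 and C6 are both drawn as stereocentres in the product.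

The transition state of this path has the exo shape: the rest of the alkene's ring, the ring that holds C1 and C6, points away from the dipole's middle atom, O3.

Counted from the complex of the two partners, the energies are electronic, at B3LYP-D3(BJ)/def2-SVP in the gas phase; how far a bond has come is measured by the share made of its change in Wiberg bond order from end to end of the path. The barrier comes to 1.7 kcal/mol, the reaction energy to -53.2 kcal/mol. At the saddle point C2-C1 measures 2.48 Å (bond order 0.19) and O8-C6 measures 2.25 Å (bond order 0.23). At the saddle point the two forming bonds have come 19% of their way on the mean; its class, 105 steps computed alike, has a median of 21%, with eight of ten from 18% to 28%: this step lies at the lower edge of that span, within a point of its end. Cut in two at their median reaction energy, -52.4 kcal/mol, these steps part so: the more downhill half has its saddle points at a median of 20%, the other half at 25%: in this class the bonds have come less far at the saddle points of the more downhill steps; this step is of the more downhill half. Over 167 classes computed alike the classes' saddle points lie at a median of 26% in the most downhill third of the classes, by their median reaction energies (-107.9 kcal/mol to -35.0 kcal/mol), of 39% in the middle third and of 51% in the third at the uphill end (-7.8 kcal/mol to +38.4 kcal/mol); this step's class, at -52.4 kcal/mol, stands in the first third; for related steps textbooks know this direction, the more downhill the earlier the saddle point, as the Hammond postulate. Eight of ten or more of the steps of this step's class keep within 7 points of its median; allow for as much on a next step of the class; less far the more downhill that next step is.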